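Start with what you can read off the drawing: `CC(C)(C)[C:7]1=[C:3](C)[CH2:1]O[CH2:9]1>>CC(C)(C)[c:7]1[c:3](C)[cH:1]o[cH:9]1.[H][H]`. The ring on the left has five atoms. Its oxygen stands between the methylene carbons C1 and C9, and C3 and C7 share the double bond. A methyl group sits on C3 and a tert-butyl group sits on C7. C3 is the neighbour of C1, and C7 is the neighbour of C9. H1 is one of the hydrogens on C1, and H9 is one of those on C9. The bonds H9-C9 and C1-H1 break, and H9-H1 forms.

The step drawn here, read from left to right, is a loss of dihydrogen from a five-membered ring (a 1,4-elimination across the ring).

What would you expect from the drawing alone? The forecaster expected a high barrier, because two strong carbon-hydrogen bonds would have to break while H9-H1 would be only partly formed at the saddle point. The forecaster thought the two carbon-hydrogen bonds chemically alike. It expected them to break in concert, with H9-H1 forming alongside them. The forecaster argued that the stable product should draw the saddle point toward the early side, but that the carbon-hydrogen bonds should first have to stretch considerably. It concluded that the transition state should be central. The path was expected to run in one stage through a single saddle point.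

Now for the calculation. The level is B3LYP-D3(BJ)/def2-SVP in the gas phase and the energies are given in electronic energy, unless something else is named; a barrier is counted from the minimum at the reactant end of the path. By bond order is meant the Wiberg bond order in the IAO basis, by charge the IAO charge.

Keep your eye on H9, H1, C9 and C1. At 1% of the stretch of the path in which the bonds change the electronic energy at B3LYP-D3(BJ)/def2-SVP in the gas phase is 21.6 kcal/mol above the minimum at the reactant end of the path, with H9-H1 at 1.68 Å (bond order 0.04), H9-C9 at 1.16 Å (0.87), C1-H1 at 1.16 Å (0.87).

Where does the transition state lie? The transition state comes at 37% of the stretch of the path in which the bonds change.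

What do the three bonds look like at that point? At 37% of the stretch of the path in which the bonds change the electronic energy at B3LYP-D3(BJ)/def2-SVP in the gas phase is 50.3 kcal/mol above the minimum at the reactant end of the path, with H9-H1 at 1.07 Å (bond order 0.42), H9-C9 at 1.51 Å (0.46), C1-H1 at 1.50 Å (0.47).

How high is this saddle point? The calculation gives a barrier in electronic energy above the minimum at the reactant end of the path at ωB97M-V/def2-TZVP//B3LYP-D3(BJ)/def2-SVP in the gas phase that comes to 52.9 kcal/mol. Beside it stands a barrier in electronic energy above the minimum at the reactant end of the path at B3LYP-D3(BJ)/def2-SVP in the gas phase that comes to 50.3 kcal/mol. The blind forecast of 62.0 kcal/mol for the barrier in electronic energy above the minimum at the reactant end of the path at B3LYP-D3(BJ)/def2-SVP in the gas phase came out 11.7 kcal/mol too high.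

On the position of the saddle point: the blind forecast that the transition state would be central holds: the three forming and breaking bonds have made 47% of their change in bond order at the transition state, on average: by that measure (under 40% early, over 60% late) it is central; where it lies on the way, in per cent of the stretch, is another measure.

Do the bonds change together or one after the other? The blind forecast that the two bonds would change together along the path holds: along the path H9-C9 and H9-H1 change together. Along the path H9-C9 and C1-H1 change together. H9-C9 and C1-H1 are about equally far along at the transition state. The blind forecast that the path would run in one stage holds: the path has a single stage.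

Past the saddle point, look again at H9-H1 and at the two carbons that held these hydrogens. At 91% of the stretch of the path in which the bonds change the electronic energy at B3LYP-D3(BJ)/def2-SVP in the gas phase is 25.5 kcal/mol above the minimum at the reactant end of the path, with H9-H1 at 0.77 Å (bond order 0.91), H9-C9 at 2.05 Å (0.06), C1-H1 at 2.05 Å (0.06).

The point at 91% of that stretch is not the path's end: its energy stands 14.5 kcal/mol above the minimum at the product end of the path. The whole step has a reaction energy in electronic energy between the minima at the two ends of the path at B3LYP-D3(BJ)/def2-SVP in the gas phase that comes to 11.0 kcal/mol.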